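A: For the step `C[Si-:5](C)[S@@H+:4]c1ccc(C(F)(F)F)cc1>>C[SiH:5](C)[S:4]c1ccc(C(F)(F)F)cc1`, how high is the barrier, and how far does that number differ from one level of theory to another?

B: Start with the bonds. Si5-H4 forms and S4-H4 breaks, and those are the two changes drawn. On the left, S4 carries H4, the aryl ring with its trifluoromethyl group, and Si5, and it bears a formal plus charge. Si5 carries two methyl groups and a formal minus charge. On the right, both formal charges are gone, the former H4 stands on Si5, and S4 holds its aryl ring and its bond to silicon. The hydrogen passes between two atoms that remain joined to each other. The step drawn here, read from left to right, is a shift of a hydrogen from sulfur to silicon in the Lewis adduct of a silylene with a single thiol molecule, the second half of the insertion into the S-H bond, computed in the gas phase.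

The saddle point between these structures and the minima on both sides were optimised at B3LYP-D3(BJ)/def2-SVP, in the gas phase. Every other level here is a single point on those geometries. That leaves some open questions. How high is the barrier at the level of the geometries, and what is the reaction energy? Does the dispersion term move the barrier? What do the numbers come to with a different basis set?

For all that follows, here the level is B3LYP-D3(BJ)/def2-SVP in the gas phase, energies are told in electronic energy and a barrier is measured from the reactant at its lowest located minimum, save where something else is named. Taking the geometries' own level, the calculation gives the step a barrier of 5.4 kcal/mol above the reactant at its lowest located minimum, in electronic energy at B3LYP-D3(BJ)/def2-SVP in the gas phase. The step as a whole comes with a -56.3 kcal/mol reaction energy between the reactant and the product, each at its lowest located minimum, in electronic energy at B3LYP-D3(BJ)/def2-SVP in the gas phase.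

The next level to take up keeps the basis set and leaves out the dispersion term. The step now has a barrier of 5.4 kcal/mol above the reactant at its lowest located minimum, in electronic energy at B3LYP/def2-SVP//B3LYP-D3(BJ)/def2-SVP in the gas phase. From end to end, the single points show a -57.6 kcal/mol reaction energy between the reactant and the product, each at its lowest located minimum, in electronic energy at B3LYP/def2-SVP//B3LYP-D3(BJ)/def2-SVP in the gas phase. At B3LYP-D3(BJ)/def2-SVP, in electronic energy, the D3(BJ) dispersion term moves the barrier, counted from the reactant at its lowest located minimum, by 0.0 kcal/mol: the two values count as about the same.

Now for the other basis set, with the dispersion term still left out. Here the step has a barrier of 6.8 kcal/mol above the reactant at its lowest located minimum, in electronic energy at B3LYP/6-31G(d)//B3LYP-D3(BJ)/def2-SVP in the gas phase. The two ends of the step come with a -59.8 kcal/mol reaction energy between the reactant and the product, each at its lowest located minimum, in electronic energy at B3LYP/6-31G(d)//B3LYP-D3(BJ)/def2-SVP in the gas phase. Set beside the geometries' own level, the barrier stands as follows: going from B3LYP-D3(BJ)/def2-SVP to B3LYP/6-31G(d)//B3LYP-D3(BJ)/def2-SVP, in electronic energy in the gas phase, raises the barrier, counted from the reactant at its lowest located minimum, by 1.4 kcal/mol.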